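How high is the barrier for the step below, and how close do its two reacting carbons come at the transition state? Here is the reaction as drawn: `CCC(CN1C(=O)/C(=C/c2cc(Br)[c:6]c(OC[CH:8]=[CH2:2])c2O)SC1=O)CC>>[CH:8]1[CH2:2][c:6]2c(c(O)c(/C=C3/C(N(C(=O)S3)CC(CC)CC)=O)cc2Br)OC1`. In kind, the step is a six-membered ring closure by an aryl radical on an allyl group.

Read the two sides together and you find one new bond: C2-C6 forms, and nothing breaks. The double bond C2-C8 becomes single. What sits around these atoms? C6 is the ring carbon with the open valence, flanked by the carbon bearing bromine and the carbon bearing the ether oxygen of the allyl group. C2 is the terminal methylene of that allyl group, and C8 is its neighbour, joined to the methylene on oxygen. On the product side the open valence stands on C8.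

What must you ask of the saddle point? How far apart are C2 and C6, and how much has C2-C8 stretched? The transition state shows C2-C6 at 2.33 Å in the transition structure, alongside a C2-C8 distance of 1.34 Å in the transition structure. For comparison, take a C2-C8 distance of 1.32 Å at the reactant end of the path. And what do the two bonds look like once the ring is closed? There you see a C2-C6 distance of 1.51 Å at the end of the path, with C2-C8 measuring 1.48 Å at the path's product end.

Now the energetics. What does this closure cost, and what does it give? Before any figure, note that the scale is gas-phase free energy (1 atm, 298 K, low modes treated after Grimme), from the path's first minimum. The structures and energies are those of OrbMol v2, a neural network potential. This closure faces a barrier that comes to 5.9 kcal/mol. Over the whole step you get a -39.3 kcal/mol reaction energy from one end of the path to the other. The path was followed from one starting conformer. The potential was trained to match ωB97M-V with def2-TZVPD.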